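Read the groups off the structures as drawn, here in the whole reaction: `O=[C:5]1[CH2:4][C@:2](c2ccc(Br)cc2)(C(F)(F)F)[O:1]1>>O=[C:5]=[CH2:4].FC(F)(F)[C:2](c1ccc(Br)cc1)=[O:1]`. As drawn, from left to right, this step is a [2+2] cycloreversion of a beta-lactone to a ketene and a carbonyl compound.

What do you have on the left? One molecule, built around a four-membered ring of O1, C2, C4 and C5, with one oxygen and three carbons in that ring. C5 is the carbonyl carbon of the lactone: you see it bonded to O1 and to C4, and it carries a carbonyl oxygen outside the ring. What sits on C2? Besides its ring bonds to O1 and C4, it bears a trifluoromethyl group and a phenyl ring with bromine in the para position. That makes four different substituents on C2, and the drawing gives this stereocentre a defined configuration. And C4? It is a methylene group between C2 and C5, with two hydrogens and no other substituent.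

Now, which bonds change? Go round the ring and you meet all four of them. Two bonds break, and they stand opposite each other in the ring: C4-C2 and O1-C5. The other two ring bonds remain and change their order: C4-C5 rises to a double bond, and C2-O1 rises to a double bond.

What do you find on the right? Two separate molecules, and the four-membered ring is gone. C5 now has double bonds to C4 and to its carbonyl oxygen, which makes the ketene with its methylene end. C2 has a double bond to O1 and keeps the trifluoromethyl group and the brominated phenyl ring, which makes a ketone. Neither product has a stereocentre.

Both barriers count from the reactant at its lowest located minimum, at B3LYP-D3(BJ)/def2-SVP in the gas phase, with geometries and harmonic frequencies of that level; in this class one molecule passes through the saddle point.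

Zero-point energy is what a molecule's vibrations keep at absolute zero; a barrier takes in its change from starting point to saddle point.

52.6 kcal/mol in electronic energy, 49.8 kcal/mol with zero-point energy: a correction of -2.8 kcal/mol.

Over 166 counted reactions of the class: a median of -3.0 kcal/mol, -3.5 kcal/mol to -2.6 kcal/mol for four in five.

What to try on a further reaction of the class: take off 3.0 kcal/mol, allow a margin of 0.5 kcal/mol; at least four cases in five stayed inside that.

52.6 kcal/mol less 3.0 kcal/mol leaves 49.6 kcal/mol; computed: 49.8 kcal/mol; the gap, 0.2 kcal/mol, lies inside the margin.

How often such an estimate holds was counted on some computed cases of the class; for further cases it may hold less often.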